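On seeing the structures, the forecaster thought of a one-centre elimination. The reactant `O=C1NCCCN1` is a six-membered cyclic urea, and in the labelled form `O=C1NCC[CH2:7][NH:6]1` the carbon C7 is a ring methylene joined to the ring nitrogen N6. Both hydrogens on C7 leave. C7-H7a breaks, C7-H7b breaks, and H7a-H7b forms, giving `[H][H]` and the ring fragment `O=C1NCC[C-:7]=[NH+:6]1`. In that fragment C7 is drawn with a formal negative charge and N6 with a formal positive charge, and a double bond is drawn between them. The three reacting atoms C7, H7a and H7b close a ring of three at the transition state.

The forecaster reasoned that the lone pair on N6 would push into the empty orbital left at C7. It thought that this donation should stabilise the divalent carbon against a bare alkyl analogue. The forecaster held that the carbonyl group on the other side of N6 would compete for the same lone pair, so that the help from nitrogen should be limited. The barrier was therefore expected to lie below that of the same loss from a plain alkane, by the amount that the nitrogen could supply.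

On geometry, the forecaster pictured a tight transition state with the two hydrogens already close to bonding distance. Both bonds from C7 to hydrogen were expected to be stretched, one of them markedly more than the other. The forecaster assumed that C7-H7b would be the more extended of the two. The forecaster argued that exchanging two bonds to carbon for one bond between hydrogens should cost much energy, so that the transition state should come late and look like the products.

The geometry is the natural place to begin. At the start, the calculation gives C7-H7a measuring 1.11 Å at the reactant end of the path and C7-H7b measuring 1.10 Å. The saddle point shows lengths of 0.98 Å for H7a-H7b and 1.90 Å for C7-H7a and 1.26 Å for C7-H7b at the transition state. Of the two bonds from carbon to hydrogen, C7-H7b at the transition state, 1.26 Å, is shorter than C7-H7a, 1.90 Å. The guess that C7-H7b would be the more extended of the two does not hold. The dihydrogen that finally departs has H7a-H7b measuring 0.77 Å at the product end of the path.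

Lengths say where the atoms are; bond orders and charges say how the electrons have moved. For these quantities, charges are IAO charges and bond orders are Wiberg bond orders in the IAO basis, at B3LYP-D3(BJ)/def2-SVP. The calculation gives H7a-H7b with a bond order of 0.39 at the transition state and N6-C7 with a bond order of 1.33. For the two hydrogens as they leave carbon, the bond order of C7-H7b at the transition state, 0.57, is larger than that of C7-H7a, 0.44. The charges separate the two hydrogens as well. H7a begins with 0.11 e on H7a at the reactant end of the path and reaches the saddle point with -0.13 e on H7a at the transition state. H7b carries 0.13 e on H7b at the reactant end of the path and then 0.14 e on H7b at the transition state. As to how much of the whole change has been made, the three forming and breaking bonds have made 45% of their change in bond order on average. According to the calculation, the path runs in one stage.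

The energies remain, and a convention is needed for them: unless something else is named, an energy here is an electronic energy at ωB97M-V/def2-TZVP on geometries from B3LYP-D3(BJ)/def2-SVP in the gas phase, and a barrier is counted from the minimum at the reactant end of the path. The calculation gives an 86.9 kcal/mol barrier in electronic energy above the minimum at the reactant end of the path at ωB97M-V/def2-TZVP//B3LYP-D3(BJ)/def2-SVP in the gas phase. Across the whole step it gives a reaction energy of 68.4 kcal/mol in electronic energy between the minima at the two ends of the path at ωB97M-V/def2-TZVP//B3LYP-D3(BJ)/def2-SVP in the gas phase.

The guesses can now be taken one by one. On the height of the climb, the blind forecast of 85.0 kcal/mol for the barrier in electronic energy above the minimum at the reactant end of the path at ωB97M-V/def2-TZVP//B3LYP-D3(BJ)/def2-SVP in the gas phase came out 1.9 kcal/mol too low, which counts as a hit. On the distance between the two hydrogens, the blind forecast of 0.95 Å for H7a-H7b at the transition state came out 0.03 Å too short, which counts as a hit. On the bond from carbon that was singled out, the forecast of 1.55 Å for C7-H7b came out 0.29 Å too long. On the place of the saddle point along the path, the blind forecast that the transition state would be late does not hold: this is a central transition state.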